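Take the reaction as drawn: `COC(=O)[c:8]1nc[cH:5][n:4][n:9]1.c1cncc([C:6]#[CH:7])c1>>COC(=O)[c:8]1nc[cH:5][c:6](-c2cccnc2)[cH:7]1.[N:4]#[N:9]`. Start with the six-membered ring on the left, which holds three nitrogens. C8 carries the ester group and has N9 as a ring neighbour; C5 carries a hydrogen and has N4 as a ring neighbour. On the alkyne, C6 carries the pyridine ring, and C7 is the terminal carbon with its hydrogen. Which bonds have to change? C8-C7 and C5-C6 form, while C8-N9 and N4-C5 break. The pair N4 and N9 leaves as dinitrogen. What remains is a new six-membered ring with one nitrogen, the ester group on C8 and the pyridine ring on C6.

As drawn, from left to right, this step is a Diels-Alder reaction of a triazine or pyridazine with an alkyne in which dinitrogen leaves in the same kinetic step. From the saddle point the path followed at this level leads down to the aromatic ring and N2 and passes the bicyclic adduct's geometry without stopping at a minimum.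

The saddle point and the minima on both sides were optimised at B3LYP-D3(BJ)/def2-SVP, and every other level you meet here is a single point on those structures. What is open? How high is the barrier at each level, and what is the reaction energy at each?

For the energies, barriers are counted from the separated molecules; unless something else is named they are given in electronic energy, in the gas phase, at B3LYP-D3(BJ)/def2-SVP. On the geometry's own level, the calculation gives a 17.8 kcal/mol barrier in electronic energy above the separated molecules at B3LYP-D3(BJ)/def2-SVP in the gas phase. Beside it stands a reaction energy of -104.0 kcal/mol in electronic energy between the separate, relaxed molecules of the two sides at B3LYP-D3(BJ)/def2-SVP in the gas phase.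

Now strike the dispersion term from the name of the level, and keep the rest. There you get a 27.3 kcal/mol barrier in electronic energy above the separated molecules at B3LYP/def2-SVP//B3LYP-D3(BJ)/def2-SVP in the gas phase. The companion figure is a reaction energy of -100.0 kcal/mol in electronic energy between the separate, relaxed molecules of the two sides at B3LYP/def2-SVP//B3LYP-D3(BJ)/def2-SVP in the gas phase. In electronic energy in the gas phase, the change from B3LYP-D3(BJ)/def2-SVP to B3LYP/def2-SVP//B3LYP-D3(BJ)/def2-SVP raises the barrier, counted from the separated molecules, by 9.5 kcal/mol.

Next, swap the basis set and leave the rest of the name alone. What do you read now? On the same geometries you find a 26.1 kcal/mol barrier in electronic energy above the separated molecules at B3LYP/6-31G(d)//B3LYP-D3(BJ)/def2-SVP in the gas phase. With it comes a reaction energy of -100.4 kcal/mol in electronic energy between the separate, relaxed molecules of the two sides at B3LYP/6-31G(d)//B3LYP-D3(BJ)/def2-SVP in the gas phase. In electronic energy in the gas phase, the change from B3LYP-D3(BJ)/def2-SVP to B3LYP/6-31G(d)//B3LYP-D3(BJ)/def2-SVP raises the barrier, counted from the separated molecules, by 8.3 kcal/mol.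

Stay on that basis set and take a different name: what about M06-2X/6-31G(d)? Here the calculation arrives at a 19.3 kcal/mol barrier in electronic energy above the separated molecules at M06-2X/6-31G(d)//B3LYP-D3(BJ)/def2-SVP in the gas phase. Its partner is a reaction energy of -106.0 kcal/mol in electronic energy between the separate, relaxed molecules of the two sides at M06-2X/6-31G(d)//B3LYP-D3(BJ)/def2-SVP in the gas phase. In electronic energy in the gas phase, the change from B3LYP-D3(BJ)/def2-SVP to M06-2X/6-31G(d)//B3LYP-D3(BJ)/def2-SVP raises the barrier, counted from the separated molecules, by 1.5 kcal/mol.

And ωB97X-D/def2-SVP, the remaining level? You find a 21.1 kcal/mol barrier in electronic energy above the separated molecules at ωB97X-D/def2-SVP//B3LYP-D3(BJ)/def2-SVP in the gas phase. Next to that you have a reaction energy of -106.2 kcal/mol in electronic energy between the separate, relaxed molecules of the two sides at ωB97X-D/def2-SVP//B3LYP-D3(BJ)/def2-SVP in the gas phase. In electronic energy in the gas phase, the change from B3LYP-D3(BJ)/def2-SVP to ωB97X-D/def2-SVP//B3LYP-D3(BJ)/def2-SVP raises the barrier, counted from the separated molecules, by 3.3 kcal/mol.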